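Which bonds form and which change in `C=C[C:7]([CH:6]=[CH2:8])=[O:9].C1C[CH:2]=[CH:1]1>>C=C[C:7]1=[CH:6][CH2:8][C@H:1]2CC[C@H:2]2[O:9]1`, and what stands at the reacting atoms?

The step drawn here, read from left to right, is a hetero-Diels-Alder reaction of a heterodiene with an alkene.

C8 is a methylene end, joined by a double bond to C6, and C6 stands next to the carbonyl carbon C7, whose oxygen is O9. This chain of O9, C7, C6 and C8 is the heterodiene part of divinyl ketone, and the second vinyl group of that molecule sits on C7. The alkene is cyclobutene: C1 and C2 are its doubly bonded carbons, each with one hydrogen, and two methylene groups complete the four-membered ring.

The product side holds a single molecule, a bicycle. C8-C1 forms, joining the methylene end to one alkene carbon, and O9-C2 forms, joining the oxygen to the other. These two new bonds close a six-membered ring of O9, C7, C6, C8, C1 and C2, which shares C1 and C2 with the four-membered ring. No pair of atoms loses its bond altogether; what is gone is the second bond of three double bonds. C7-O9 drops to a single bond, C8-C6 drops to a single bond, and C1-C2 drops to a single bond. C6-C7 rises to a double bond. In the product, O9 is the oxygen of a cyclic enol ether, and C1 and C2 are the two ring-fusion carbons.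

Everything here is at B3LYP-D3(BJ)/def2-SVP in the gas phase, the geometries and harmonic frequencies too; a reaction energy here is the product side's energy less the reactant side's, taken between the separate, relaxed molecules of the two sides; throughout this class two molecules become one; free energies are for ideal gases at 298.15 K, each species at 1 atm. A correction of +17.9 kcal/mol leads from this step's reaction energy of -38.9 kcal/mol in electronic energy to -21.0 kcal/mol in free energy. By itself the entropy term is +14.0 kcal/mol: of two molecules' translation and rotation only one molecule's is left in the product; beside the entropy term stands +3.9 kcal/mol of zero-point energy and thermal enthalpy. Class aside, over 22,021 computed steps in which two molecules become one, none larger than 28 non-hydrogen atoms, the middle one of the corrections is +18.1 kcal/mol; four in five stay between +16.1 kcal/mol and +19.7 kcal/mol; for a similar step of a class not counted here: add 18.1 kcal/mol to its electronic reaction energy; margin 2.0 kcal/mol. That count is mostly of cycloadditions, though, and a whole class of any kind can lie outside its margin, often at about 15 kcal/mol. Set apart as this class, 174 counted steps show a median correction of +19.1 kcal/mol, with +18.3 kcal/mol to +19.8 kcal/mol for four in five; the step told here stands under that range. For a further step of the class: add 19.1 kcal/mol to its electronic reaction energy to obtain the one in free energy; margin 0.8 kcal/mol, that range's farthest reach from its median; the margins told here describe the correction's spread, not the reaction energy's accuracy. For this step the coarser estimate is -20.8 kcal/mol, the computed value -21.0 kcal/mol: 0.2 kcal/mol away, inside the coarser rule's margin of 2.0 kcal/mol. By the class's rule the estimate is -38.9 kcal/mol plus 19.1 kcal/mol, or -19.8 kcal/mol: a gap of 1.2 kcal/mol to the computed -21.0 kcal/mol, outside that rule's margin of 0.8 kcal/mol; the nearer estimate is the coarser one.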